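`[H]/N=[CH:5]/C(N)=[N:3]/O`

The bonds at stake: N3-H5 has to be made and C5-H5 has to be broken, in `[H]/N=[CH:5]/C(N)=[N:3]/O>>N=[C:5]=C(N)[NH:3]O`. By its class are meant the steps of two public data sets, computed anew, that share its pattern of bonds formed, broken and changed in order between the same elements.

Start with the reactant, `[H]/N=[CH:5]/C(N)=[N:3]/O`. It is an open chain built on two carbons, six heavy atoms in all, with no ring and no formal charge. C5 is one of those carbons: it bears H5, its one hydrogen, is double-bonded to an imine nitrogen that carries a hydrogen of its own, and is single-bonded to the central carbon. The central carbon bears an amino group and is double-bonded to N3. N3 bears a hydroxyl group and no hydrogen, which makes that end an oxime-type unit.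

Note for later: C5 and N3 are both attached to the central carbon and neither is attached to the other. The hydrogen in play is H5, and it passes from C5 to N3 across those three atoms, inside one molecule. One bond forms and one breaks. The amino group, the hydroxyl group and the hydrogen on the imine nitrogen are bystanders as drawn: none of their bonds stands among the changes.

The product is `N=[C:5]=C(N)[NH:3]O`, a ketenimine. C5 bears no hydrogen now and has a new double bond to the central carbon beside its double bond to the imine nitrogen. N3 now bears the former H5 and the hydroxyl group, and is single-bonded to the central carbon.

Electronic energies in the gas phase, barriers from the minimum at the reactant end of the path; both levels on geometries from B3LYP-D3(BJ)/def2-SVP. The barrier of this step: 69.0 kcal/mol at M06-2X/def2-TZVP; 67.8 kcal/mol at ωB97M-V/def2-TZVP; the move, -1.2 kcal/mol. The 90 steps of its class computed alike show -0.9 kcal/mol in the median for that change, eight of ten between -1.3 kcal/mol and -0.3 kcal/mol: this step lies inside that span. The barrier at M06-2X/def2-TZVP with the class's median added came within 0.6 kcal/mol of the barrier at ωB97M-V/def2-TZVP in eight of ten or more of these steps: allow for as much on a next step of the class. For this step the sum is 68.1 kcal/mol and the barrier at ωB97M-V/def2-TZVP 67.8 kcal/mol: 0.3 kcal/mol apart, within the allowance; with nothing added the two barriers lie 1.2 kcal/mol apart; this step is one of the 90 steps counted.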